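Study note on one step, with the reacting atoms labelled: `c1coc(/[CH:3]=[CH:5]/[CH:4]=[CH2:2])c1.CCC[CH:1]=[O:8]>>CCC[C@H:1]1[CH2:2][CH:4]=[CH:5][C@@H:3](c2ccco2)[O:8]1`.

The forecaster thought first of the furan ring on C3 and expected it to push electron density along the chain towards the far end, C2. The step drawn here, read from left to right, is a hetero-Diels-Alder reaction of a diene with a heterodienophile. Partner A is `[CH2:2]=[CH:4]/[CH:5]=[CH:3]/c1ccco1`, which bears C2, C3, C4 and C5, and partner B is `CCC[CH:1]=[O:8]`, which bears C1 and O8. Reading the drawing: partner A has one double bond between C3 and C5 and another between C4 and C2, with a single bond between C4 and C5. Partner B has its double bond between C1 and O8, and a propyl chain on C1. Two bonds form, C2-C1 and C3-O8, and they close a six-membered ring made of O8, C1, C2, C4, C5 and C3. In the drawn product C4-C5 rises to a double bond, C2-C4 and C5-C3 drop to single bonds, and C1-O8 drops to a single bond as well. The furan ring stays on C3.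

The forecaster reasoned that C2 should be the nucleophilic end of partner A and C1 the electrophilic end of partner B. It reasoned that C2-C1 would run ahead and be the more advanced bond at the transition state. The forecaster pictured positive character building on C3 and spreading into the furan ring, which it thought would let C3-O8 trail. The forecaster concluded that C3-O8 would be clearly longer than C2-C1 at the transition state. The forecaster argued that a carbonyl double bond should be a poor dienophile on its own. It expected the furan ring to lower that cost relative to an unsubstituted diene. The forecaster inferred a barrier figure from these two opposing pulls. The forecaster judged that the step would release energy. It concluded from this and from the uneven pair of bonds that the transition state would be central.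

Now the calculation. Before any energy: the level is ωB97M-V/def2-TZVP//B3LYP-D3(BJ)/def2-SVP in the gas phase, the energies are given in electronic energy and a barrier is counted from the separated molecules, unless something else is named. The opening energy figure is a barrier of 20.4 kcal/mol at B3LYP-D3(BJ)/def2-SVP in the gas phase, in electronic energy, above the separated molecules. Split into parts, the 24.5 kcal/mol of electronic energy to distort partner A, the 18.6 kcal/mol of electronic energy to distort partner B and the electronic interaction energy of -22.7 kcal/mol between them add up to the barrier of 20.4 kcal/mol in electronic energy above the separated molecules at B3LYP-D3(BJ)/def2-SVP in the gas phase. The figure to carry forward is a barrier of 25.7 kcal/mol at ωB97M-V/def2-TZVP//B3LYP-D3(BJ)/def2-SVP in the gas phase, in electronic energy, above the separated molecules. The blind forecast of 21.0 kcal/mol for the barrier in electronic energy above the separated molecules at ωB97M-V/def2-TZVP//B3LYP-D3(BJ)/def2-SVP in the gas phase came out 4.7 kcal/mol too low. For the step as a whole the calculation has a reaction energy of -22.3 kcal/mol at ωB97M-V/def2-TZVP//B3LYP-D3(BJ)/def2-SVP in the gas phase, in electronic energy, between the separate, relaxed molecules of the two sides.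

Next, the structure at the saddle point, which has a single imaginary frequency of 515i cm-1. On the carbon-carbon side the optimised structure has C2-C1 measuring 1.90 Å at the transition state. The forecast of 2.05 Å for C2-C1 came out 0.15 Å too long, which counts as a hit. The other new bond comes out as C3-O8 measuring 2.20 Å. The forecast of 2.50 Å for C3-O8 came out 0.30 Å too long. The path ends with C2-C1 measuring 1.54 Å at the product end of the path and C3-O8 measuring 1.43 Å. Turning to the motion at the saddle point, of the stretching of the two forming bonds in the imaginary mode, C2-C1 makes up 83%.

Then the electrons. By bond order is meant the Wiberg bond order in the IAO basis, by charge the IAO charge, at B3LYP-D3(BJ)/def2-SVP. On the orbitals, the gap from the HOMO of partner A to the LUMO of partner B at B3LYP-D3(BJ)/def2-SVP, 4.8 eV, is smaller than the gap from the HOMO of partner B to the LUMO of partner A at B3LYP-D3(BJ)/def2-SVP, 5.4 eV. Charge flow at the saddle point: partner A has given up 0.25 e of charge at the transition state, and partner B has taken up 0.25 e of charge at the transition state. On O8 the path starts with -0.39 e on O8 at the reactant end of the path and reaches -0.50 e on O8 at the transition state.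

Last question: how far have the bonds come? The bond order of C2-C1 at the transition state, 0.55, is larger than that of C3-O8, 0.26. C2-C1 has made 56% of its change in bond order at the transition state, and C3-O8 has made 27% of its change in bond order. At the transition state, C3-O8 is less advanced than C2-C1. The path has a single stage. On average the two forming bonds stand at 42% of their change in bond order at the transition state. The blind forecast that the transition state would be central holds: the saddle point is central.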